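`C/[C:1](=[CH:5]\CCCC[CH:6]=[CH2:9])[CH:7]=[CH2:8]`

A methyl group sits on C1. C1 also carries C7, and C7 is doubly bonded to the methylene end C8. C1 is doubly bonded to C5. C5 carries a chain of four methylene groups. That chain ends at C6, which is doubly bonded to the methylene end C9. I write the step down: `C/[C:1](=[CH:5]\CCCC[CH:6]=[CH2:9])[CH:7]=[CH2:8]>>C[C:1]1=[CH:7][CH2:8][CH2:9][C@@H:6]2CCCC[C@@H:5]21`.

As drawn, from left to right, this step is an intramolecular Diels-Alder reaction.

I commit to the bonds. Two form: C5-C6 and C8-C9. C1-C7 rises to a double bond. C5-C1 drops to a single bond. C7-C8 drops to a single bond. C6-C9 drops to a single bond. As drawn, the product holds two six-membered rings that share one bond. The path I follow has a cis transition state.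

Next, what one would expect from these structures. The forecaster reasoned that with no activating polar group on either partner the step would need a real barrier. The forecaster thought that the methyl group on C1 would help slightly. It guessed a height for the barrier from these points. The forecaster argued that the tether would pull C5 and C6 toward each other. The forecaster reasoned that the methyl group on C1 would put the larger orbital coefficient at C5. So C5-C6 should change before C8-C9. The transition state should sit in a central place, roughly midway between the two ends. The forecaster pictured the whole path as one continuous stage through a single transition state.

I turn to the path now. I set my terms before any energy. Unless something else is named, an energy here is an electronic energy at B3LYP-D3(BJ)/def2-SVP in the gas phase and a barrier is counted from the minimum at the reactant end of the path. By bond order is meant the Wiberg bond order in the IAO basis.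

Where does the transition state lie? 44% of the stretch of the path in which the bonds change lies before the transition state. I look at C5-C6 and C8-C9 at that point. 44% into the stretch of the path in which the bonds change, the electronic energy at B3LYP-D3(BJ)/def2-SVP in the gas phase stands at 15.1 kcal/mol above the minimum at the reactant end of the path; C5-C6 is 2.34 Å long (bond order 0.31), C8-C9 is 2.23 Å long (0.36). On the position of that saddle point, the blind forecast that the transition state would be central does not hold: at the transition state the two forming bonds stand, on average, at 34% of their change in bond order; under 40% counts as early and over 60% as late, so it is early; the per cent of the stretch measures something else, the place on the way.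

Do C5-C6 and C8-C9 change one after the other? C5-C6 reaches half of its change at 56% of the stretch of the path in which the bonds change, and C8-C9 reaches half of its change at 53% of that stretch. C8-C9 and C5-C6 are about equally far along at the transition state. The blind forecast that C5-C6 would change before C8-C9 along the path stays open: the calculation does not settle it.

Next I want the height of the transition state. The calculation reports a barrier of 20.9 kcal/mol at ωB97M-V/def2-TZVP//B3LYP-D3(BJ)/def2-SVP in the gas phase, in electronic energy, above the minimum at the reactant end of the path. The geometry's own level then gives a barrier of 15.1 kcal/mol at B3LYP-D3(BJ)/def2-SVP in the gas phase, in electronic energy, above the minimum at the reactant end of the path. The blind forecast of 26.0 kcal/mol for the barrier in electronic energy above the minimum at the reactant end of the path at B3LYP-D3(BJ)/def2-SVP in the gas phase lies 10.9 kcal/mol over the calculated value.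

I go on along the path and return to C8-C9 and C5-C6. 73% into the stretch of the path in which the bonds change, the electronic energy at B3LYP-D3(BJ)/def2-SVP in the gas phase stands at 1.3 kcal/mol below the minimum at the reactant end of the path; C5-C6 is 2.05 Å long (bond order 0.73), C8-C9 is 1.90 Å long (0.82). From the point at 73% of that stretch the energy has 41.8 kcal/mol yet to fall to the minimum at the product end of the path. The calculation gives a reaction energy of -43.1 kcal/mol at B3LYP-D3(BJ)/def2-SVP in the gas phase, in electronic energy, between the minima at the two ends of the path. The blind forecast that the path would run in one stage holds: along the path the bonds change in one stage.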